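The bonds to be made and broken are read from the labelled reaction `CC(C)C/[N:5]=[C:4](\C)[N-:7][N+:2]#[C:3]C>>CC(C)C[n:5]1[c:3](C)[n:2][n:7][c:4]1C`. The step drawn here, read from left to right, is a ring closure of an N-imidoyl nitrile imine to a 4H-1,2,4-triazole. The reactant is a single open-chain molecule whose reacting atoms run in the sequence C3, N2, N7, C4, N5. C3, N2 and N7 make up the nitrile imine unit: C3 carries a methyl group and is triply bonded to N2, N2 bears a formal positive charge, and N7 bears a formal negative charge. The imidoyl unit is attached at N7 through C4, which carries a second methyl group and is doubly bonded to N5, and N5 carries the isobutyl group. C3 and N5 are the two ends of this sequence, and the bond to be made joins them: C3-N5 forms. No bond is broken outright. As drawn, the triple bond C3-N2 becomes a double bond, C4-N5 drops to a single bond, and N7-C4 rises to a double bond. The product has a new five-membered ring, in which N5 bears the isobutyl group and is bonded to both C3 and C4, and in which N2 and N7 carry no formal charge. One level throughout, B3LYP-D3(BJ)/def2-SVP, geometries and harmonic frequencies included; 298.15 K, an ideal gas at 1 atm; in this class one molecule passes through the saddle point; each barrier is taken from the reactant at its lowest located minimum. From electronic to Gibbs free energy a barrier adds three changes: zero-point energy, thermal enthalpy, and entropy times minus the temperature. +1.0 kcal/mol: that is the correction of this step, whose barrier is 4.8 kcal/mol in electronic energy and 5.8 kcal/mol in free energy. Taken alone the entropy term amounts to +2.0 kcal/mol; with one molecule, translation is kept and rotation nearly so, and what changes is vibration. 33 steps counted for the class: a median correction of +0.7 kcal/mol, four in five between +0.4 kcal/mol and +1.2 kcal/mol; this step's correction lies inside that range. For a further step of the class: its electronic barrier plus 0.7 kcal/mol, margin 0.5 kcal/mol: enough in at least four of five counted steps. Applied here the rule yields 5.5 kcal/mol, the calculation 5.8 kcal/mol; that leaves 0.3 kcal/mol, which is inside the margin.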